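`C[CH2:7][OH:8].Fc1cc(F)cc(C[CH:1]=[O:5])c1>>C[CH:7]=[O:8].Fc1cc(F)cc(C[CH2:1][OH:5])c1`

`C[CH2:7][OH:8].C1COC(C[CH:1]=[O:5])O1>>C[CH:7]=[O:8].C1COC(C[CH2:1][OH:5])O1`

The pair shown is made of two reactions of a single class: from left to right as drawn, an uncatalysed transfer of two hydrogens from an alcohol to a carbonyl group each time.

The single change between the two structures is one group: the 3,5-difluorophenyl member carries a 3,5-difluorophenyl ring where the 1,3-dioxolan-2-yl member carries a 1,3-dioxolan-2-yl ring, a five-membered ring with two oxygen atoms. On the left-hand side of each reaction stand ethanol, with H7 on C7 and H8 on O8, and an aldehyde whose carbonyl group is made up of C1 and O5. On the right-hand side stand acetaldehyde, whose carbonyl group is made up of C7 and O8, and a primary alcohol, with the former H7 on C1 and the former H8 on O5. The right-hand side has two bonds that the left-hand side lacks, H7-C1 and H8-O5, and two bonds are gone, H7-C7 and O8-H8. C7-O8 rises to a double bond, and C1-O5 drops to a single bond. The changed group stands on none of the atoms whose bonds change, and next to none of them: in the aldehyde on the left-hand side and in the alcohol on the right-hand side, one methylene carbon lies between the group and C1.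

Reaction energies are ranked with their signs, the more negative being the lower, and not ranked at 1.0 kcal/mol or less apart; only the level changes; the reaction energies stay electronic and in the gas phase; the four numbers rest on the structures optimised at B3LYP-D3(BJ)/def2-SVP; a reaction energy is, for both members, the difference between the separate, relaxed molecules of the two sides, left-hand side subtracted from right-hand side. At B3LYP-D3(BJ)/def2-SVP the 3,5-difluorophenyl member shows a reaction energy of -3.2 kcal/mol, the 1,3-dioxolan-2-yl member one of -4.6 kcal/mol; the 1,3-dioxolan-2-yl member's reaction energy is the lower of the two, by 1.4 kcal/mol. For the reaction energy at B3LYP-D3(BJ)/def2-TZVP the calculation returns -3.0 kcal/mol for the 3,5-difluorophenyl member and -3.6 kcal/mol for the 1,3-dioxolan-2-yl member; with a difference of 0.6 kcal/mol no lower member is named. Run the 1,3-dioxolan-2-yl member's reaction forwards and the 3,5-difluorophenyl member's backwards, on paper: the energy of that exchange is the 1,3-dioxolan-2-yl member's reaction energy less the 3,5-difluorophenyl member's. On going from B3LYP-D3(BJ)/def2-SVP to B3LYP-D3(BJ)/def2-TZVP the reaction energy of the 3,5-difluorophenyl member shifts by +0.2 kcal/mol, the one of the 1,3-dioxolan-2-yl member by +1.0 kcal/mol; with its sign, the difference is -1.4 kcal/mol before and -0.6 kcal/mol after the change, 0.8 kcal/mol apart. The count for this class covers 249 pairs built from 225 reactions: a pair's difference changes by a median of 0.4 kcal/mol, against 1.0 kcal/mol for a reaction energy alone, both as sizes; in eight pairs out of ten the change is 0.8 kcal/mol or less; of 157 pairs with a lower member at B3LYP-D3(BJ)/def2-SVP, that member is still the lower at B3LYP-D3(BJ)/def2-TZVP in 146, the other one in none, and the call is too close in 11; this pair is part of that count. In the case of one more pair from this class, the difference at B3LYP-D3(BJ)/def2-SVP serves as the estimate at B3LYP-D3(BJ)/def2-TZVP, to within 0.8 kcal/mol eight times out of ten; in 146 of the 157 ranked pairs the lower member stays the same; one reaction energy alone shifts by 1.0 kcal/mol in the median, at least double the 0.4 kcal/mol of a difference; the counts compare one setting with the other and give no verdict on either level. This pair's own difference changes by 0.8 kcal/mol between the two settings, within the rule's 0.8 kcal/mol; and a ranking is possible at B3LYP-D3(BJ)/def2-SVP (the 1,3-dioxolan-2-yl member lower) but not at B3LYP-D3(BJ)/def2-TZVP.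

How often such an estimate holds was counted on some computed cases of the class; for further cases it may hold less often.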